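The bonds to be made and broken are read from the labels of `CCS[C@@H]1C[C@:7]2(C(=O)OC)[CH:8]=[CH:1][C@H:4]1[O:5][C:2]2=O>>CCS[C@@H]1C[C:7](C(=O)OC)=[CH:8][CH:1]=[CH:4]1.O=[C:2]=[O:5]`: C7-C2 and C4-O5 break, and no bond forms between atoms that are unbonded in the reactant. As drawn, from left to right, this step is a retro-Diels-Alder loss of carbon dioxide from the bicyclic adduct of a 2-pyrone and an alkene. The reactant holds a six-membered carbocycle of C7, C8, C1, C4 and two unlabelled ring carbons, a methylene carbon and a methine carbon. A lactone bridge of C2 and O5 spans this ring from C7 to C4, with a carbonyl oxygen on C2. C7 is a quaternary bridgehead: it carries C2, C8, the ring methylene carbon and a methyl ester group. C4, the other bridgehead, carries O5, C1, a hydrogen and the ring methine carbon, and that methine carbon bears an ethylthio group. C8 and C1 share the one carbon-carbon double bond of the reactant, and each bears one hydrogen. The product ring is a conjugated diene: C7-C8 rises to a double bond with the methyl ester group on C7, C1-C4 rises to a double bond with a hydrogen on C4, and C8-C1 drops to a single bond. The two-atom bridge leaves as carbon dioxide, in which O5-C2 rises to a double bond beside the carbonyl bond that C2 already has. Counted from the reactant at its lowest located minimum: electronic energies, gas phase, geometries from B3LYP-D3(BJ)/def2-SVP throughout. The barrier of this step: 29.0 kcal/mol at B3LYP/def2-SVP; 26.9 kcal/mol at B3LYP-D3(BJ)/def2-SVP; the move, -2.1 kcal/mol. Over 244 steps of the class, computed alike, that change has a median of -0.3 kcal/mol; its middle eight tenths run from -0.7 kcal/mol to +0.2 kcal/mol: this step lies under the lower end of that span. In the median the class hardly moves, by -0.3 kcal/mol: what matters is the allowance; the barrier at B3LYP-D3(BJ)/def2-SVP of a next step computed alike is estimated by its barrier at B3LYP/def2-SVP with the class's median added, give or take 0.5 kcal/mol: it held in eight of ten or more of these steps. For this step the sum of 29.0 kcal/mol and the median is 28.7 kcal/mol; the barrier at B3LYP-D3(BJ)/def2-SVP is 26.9 kcal/mol, 1.8 kcal/mol away, outside the allowance; without the median the distance is 2.1 kcal/mol. The 244 steps counted include this step. With the geometries unchanged, a better level, ωB97M-V/def2-TZVP, gives this step a barrier of 34.6 kcal/mol.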